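I begin with the reaction as drawn: `O=c1c([c:3](n(cc1)Cc1cccs1)[Cl:2])Cc1c(cccc1C)Cl.c1c(F)cc[c:8]([O-:9])c1>>Clc1cccc(c1Cc1[c:3](n(Cc2cccs2)ccc1=O)[O:9][c:8]1ccc(cc1)F)C.[Cl-:2]`. The forecaster thought first of the ring as a pyridone. It reasoned that C3 was the beta carbon of a vinylogous amide. It reasoned that attack there would push negative charge onto the neighbouring ring carbon and into the ketone oxygen. The forecaster pictured an enolate-like species.

I fix the drawing before going on. C3 sits in the ring next to the ring nitrogen and bears Cl2. O9 is the anionic oxygen of the 4-fluorophenoxide and sits on C8. C3-O9 forms. C3-Cl2 breaks. The drawing shows an attack by an anion at an aromatic carbon that bears a halogen.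

Back to the forecaster. It judged that the ring nitrogen would soften the electrophilicity of C3 by donating into the carbonyl. It argued that addition would sacrifice part of the ring's aromatic character. It thought the groups flanking C3 would hinder the approach of the oxygen. The forecaster judged the 4-fluorophenoxide to be a stabilised and moderately weak nucleophile. It assumed that chloride would be a good leaving group. It reasoned that the anion and the polar substrate would bind strongly, and that this binding would raise the barrier. The forecaster judged that the delocalisation and the leaving group would lower the barrier. It reasoned that the hindrance and the donating nitrogen would raise it. The forecaster pictured a carbon-oxygen bond at the transition state that would be largely formed but long. It expected the carbon-chlorine bond to be moderately stretched as the carbon pyramidalised and chloride began to depart.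

Now I turn to the calculation. OrbMol v2 (a neural network potential) yielded the structures and energies. Gas-phase electronic energy is meant, counted from the complex of the two partners, save where noted.

I want the energy of the whole step. The step has a reaction energy that comes to -25.7 kcal/mol between the two end minima, the products staying together as one complex. Now the height of the saddle point. The step carries a barrier of 18.6 kcal/mol. The blind guess of 15.0 kcal/mol for the barrier lay 3.6 kcal/mol too low. The path started from a single initial conformer.

Next I look at the bonds. GFN2-xTB yielded charges and Wiberg bond orders. Here I note C3-O9 with a bond order of 0.55 in the transition state, beside C3-Cl2 with a bond order of 0.81. The phenoxide's own bond appears as C8-O9 with a bond order of 1.14.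

Now the lengths. I take the new bond. The product shows C3-O9 measuring 1.37 Å at the path's product end. The saddle point shows a C3-O9 length of 1.72 Å in the transition structure, and the forecast of 1.85 Å for C3-O9 turned out 0.13 Å too long.

The bond to chlorine remains. The reactant shows C3-Cl2 at 1.72 Å at the start of the path. The saddle point shows a C3-Cl2 separation of 1.86 Å in the transition structure, and the guess of 2.05 Å for C3-Cl2 turned out 0.19 Å too long. The potential was trained to match ωB97M-V/def2-TZVPD. A fit to DFT on similar steps lowered the energy of the saddle point by three tenths of a kcal/mol.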